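Take the frontier orbitals of the two molecules in this step, and ask what they can tell: `COC(=O)C[Se:3]C.CC(C)[C:1](=[O:6])[O:4][OH:7]>>COC(=O)C[Se@:3](C)=[O:7].CC(C)[C:1]([OH:6])=[O:4]`. Partner A is `COC(=O)C[Se:3]C`, which bears Se3, and partner B is `CC(C)[C:1](=[O:6])[O:4][OH:7]`, which bears C1, H7, O4, O6 and O7. As drawn, from left to right, this step is an oxidation of a selenide to the selenoxide by a peracid. The filled orbitals come out as the HOMO of partner A at -5.9 eV at B3LYP-D3(BJ)/def2-SVP and the HOMO of partner B at -7.8 eV at B3LYP-D3(BJ)/def2-SVP. Their empty counterparts are the LUMO of partner A at -0.3 eV at B3LYP-D3(BJ)/def2-SVP and the LUMO of partner B at -0.3 eV at B3LYP-D3(BJ)/def2-SVP. Which pairing of a filled with an empty orbital lies closer? The gap from the HOMO of partner B to the LUMO of partner A at B3LYP-D3(BJ)/def2-SVP, 7.4 eV, is larger than the gap from the HOMO of partner A to the LUMO of partner B at B3LYP-D3(BJ)/def2-SVP, 5.6 eV. That compares isolated molecules and says nothing yet about the reacting atoms, so the drawing comes next.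

Se3 carries a methyl group and a methylene bearing the ester group. In the other molecule, C1 bears an isopropyl group and a doubly bonded O6, and is also joined to O4; O4 is joined to O7, and O7 carries H7. Two bonds form, Se3-O7 and H7-O6, and two break, O7-H7 and O7-O4. Meanwhile C1-O6 drops to a single bond and O4-C1 rises to a double bond. Does all of this happen in one event, or does an intermediate stand between? The path runs in one stage.

What does the saddle point look like? The optimised structure has Se3-O7 at 2.28 Å and H7-O6 at 1.73 Å and O7-H7 at 1.00 Å and O7-O4 at 1.80 Å at the transition state. Two of these bonds exist in the reactants, which have O7-H7 measuring 0.99 Å at the reactant end of the path and O7-O4 measuring 1.43 Å.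

Lengths alone leave the degree of change open. Bond orders are Wiberg bond orders in the IAO basis and charges are IAO charges, at B3LYP-D3(BJ)/def2-SVP. How far has each bond come? Se3-O7 has covered 35% of the way to its product bond order at the transition state, and O7-O4 has covered 45% of the way to its product bond order. For the hydrogen, H7-O6 has covered 9% of the way to its product bond order, and O7-H7 has covered 3% of the way to its product bond order. Does the hydrogen wait for the heavier atoms? Along the path O7-H7 lags behind Se3-O7, and along the path O7-H7 lags behind O7-O4. Do its two bonds keep pace with each other? Along the path H7-O6 and O7-H7 change together. Where, then, does the saddle point lie between the two ends? The transition state is early, and the four forming and breaking bonds have made 23% of their change in bond order on average at the transition state.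

Which partner gives electrons on the way there? Partner A has given up 0.41 e of charge at the transition state, and partner B has taken up 0.41 e of charge at the transition state. On the selenium atom stand a charge of 0.17 e on Se3 at the reactant end of the path and a charge of 0.49 e on Se3 at the transition state.

Now the energies, and what has to be paid to bend each partner into shape. What follows is electronic energy at ωB97M-V/def2-TZVP on geometries from B3LYP-D3(BJ)/def2-SVP in the gas phase, with each barrier counted from the separated molecules, wherever nothing else is named. The electronic distortion energy of partner B at B3LYP-D3(BJ)/def2-SVP in the gas phase, 23.0 kcal/mol, is larger than that of partner A, 4.1 kcal/mol. Against that cost stands an electronic interaction energy of -26.7 kcal/mol between the two distorted partners at the transition state at B3LYP-D3(BJ)/def2-SVP in the gas phase.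

How high is the barrier, and how much does the answer hang on the functional and the basis set? In the calculation, keeping the structures of the saddle point and of the minima on both sides as B3LYP-D3(BJ)/def2-SVP gave them, the barrier in electronic energy above the separated molecules in the gas phase is 8.5 kcal/mol at PBE0-D3(BJ)/def2-TZVP, 12.2 kcal/mol at ωB97X-D/def2-SVP, 15.0 kcal/mol at ωB97X-D/def2-TZVP and 14.5 kcal/mol at ωB97M-V/def2-TZVP. Where does the step end? It closes with a reaction energy of -29.0 kcal/mol at ωB97M-V/def2-TZVP//B3LYP-D3(BJ)/def2-SVP in the gas phase, in electronic energy, between the separate, relaxed molecules of the two sides.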